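A: Here is what the forecaster had in front of it: `COC/[C:6](=[CH:4]/[CH:1]=[N:8]/C)[O:3][C:7](C)=O>>COC[C:6](/[CH:4]=[CH:1]\[N:8](C)[C:7](C)=O)=[O:3]`. The forecaster thought of an acetyl group passing from oxygen to nitrogen inside one molecule.

B: Name the step as drawn, then walk me along the atoms.

A: As drawn, from left to right, this step is a 1,5-shift of an acyl group from oxygen to nitrogen. In the reactant, C7 is the carbonyl carbon of the acetyl group and is bound to O3. O3 stands on C6, which also carries the methoxymethyl group. C6 is double-bonded to C4, C4 is joined to C1, and C1 is double-bonded to N8, which bears a methyl group.

B: And what has to change on the way to the product?

A: N8-C7 forms and O3-C7 breaks. Along the chain, C6-O3 rises to a double bond and C4-C6 drops to a single bond. C1-C4 rises to a double bond and N8-C1 drops to a single bond. In the product, C6 is a ketone carbon and N8 carries the acetyl group.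

B: How did the forecaster get from those structures to a barrier?

A: The forecaster reasoned that the imine nitrogen was a decent nucleophile and that the acetyl group was a small, unhindered electrophile. It argued that C7 would still have to pyramidalize and that the conjugation of the enol ester would be disrupted. The forecaster concluded that these costs would fix the height of the barrier, and it committed to a figure.

B: And what did it picture for the transition state?

A: The forecaster thought the product much better stabilized than the reactant, and it reasoned that the saddle point should not be very late. The forecaster judged the transition state central, with both bonds near the tetrahedral region. It guessed N8-C7 a little longer than O3-C7, and it expected O3-C7 to be stretched beyond a normal ester bond.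

B: Now the calculation. Begin with the energies.

A: Unless something else is named, an energy here is a free energy (low modes after Grimme, 1 atm) at ωB97X-D/def2-TZVP on geometries from B3LYP-D3(BJ)/def2-SVP in the gas phase, and a barrier is counted from the minimum at the reactant end of the path. The step as a whole carries a reaction energy in free energy (low modes after Grimme, 1 atm) between the minima at the two ends of the path at ωB97X-D/def2-TZVP//B3LYP-D3(BJ)/def2-SVP in the gas phase that comes to -6.4 kcal/mol.

B: How high is the climb?

A: With the saddle point and the minima on both sides kept as optimised at B3LYP-D3(BJ)/def2-SVP, the barrier in free energy (low modes after Grimme, 1 atm) above the minimum at the reactant end of the path in the gas phase comes to 9.0 kcal/mol at B3LYP-D3(BJ)/def2-SVP, 10.8 kcal/mol at B3LYP/6-31G(d), 11.1 kcal/mol at M06-2X/6-311+G(d,p), 7.4 kcal/mol at PBE0-D3(BJ)/def2-SVP and 11.3 kcal/mol at ωB97X-D/def2-TZVP. The blind forecast of 24.0 kcal/mol for the barrier in free energy (low modes after Grimme, 1 atm) above the minimum at the reactant end of the path at ωB97X-D/def2-TZVP//B3LYP-D3(BJ)/def2-SVP in the gas phase came out 12.7 kcal/mol too high.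

B: Turn to the geometry. What does the new bond look like?

A: The calculation has N8-C7 measuring 1.40 Å at the product end of the path, and the saddle point has N8-C7 measuring 1.87 Å at the transition state. The forecast of 1.95 Å for N8-C7 came out 0.08 Å too long, which counts as a hit.

B: And the bond to the ester oxygen?

A: The optimised reactant has O3-C7 measuring 1.38 Å at the reactant end of the path, and the saddle point has O3-C7 measuring 1.55 Å at the transition state. The forecast of 1.85 Å for O3-C7 came out 0.30 Å too long.

B: What do the electrons say at that point, along the chain?

A: By bond order is meant the Wiberg bond order in the IAO basis, by charge the IAO charge, at B3LYP-D3(BJ)/def2-SVP. The optimised saddle point has N8-C1 with a bond order of 1.65 at the transition state, C1-C4 with a bond order of 1.23 and C4-C6 with a bond order of 1.53. Beside them stands C6-O3 with a bond order of 1.22.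

B: And the charges on the three atoms at the reacting centre?

A: For the nitrogen, the calculation sets a charge of -0.28 e on N8 at the reactant end of the path beside a charge of -0.19 e on N8 at the transition state. For the carbonyl carbon, the pair is a charge of 0.54 e on C7 at the reactant end of the path and a charge of 0.51 e on C7 at the transition state. For the ester oxygen, the pair is a charge of -0.33 e on O3 at the reactant end of the path and a charge of -0.37 e on O3 at the transition state.

B: How far have the two reacting bonds come at the saddle point?

A: The calculation shows N8-C7 with a bond order of 0.44 and O3-C7 with a bond order of 0.68. N8-C7 has made 39% of its change in bond order. O3-C7 has made 31% of its change in bond order. The two forming and breaking bonds have made 35% of their change in bond order on average. The same structure has a synchronicity of 0.89 at the transition state. The blind forecast that the transition state would be central does not hold: the saddle point is early.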